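I start from the drawing: `COC(=O)[C:1]#[N+:4][O-:7].C[C:3](c1ncco1)=[S:9]>>COC(=O)[C:1]1=[N:4][O:7][C@@:3](C)(c2ncco2)[S:9]1`. Two bonds have to form, C1-S9 and O7-C3. No bond is drawn as breaking outright. S9-C3 drops to a single bond. C1-N4 is drawn triple on the left and double on the right. The new ring has five atoms: C1, N4, O7, C3 and S9. C3 keeps its methyl group and its ring substituent, and C1 keeps the ester group.

The step drawn here, read from left to right, is a 1,3-dipolar cycloaddition of a nitrile oxide to a thiocarbonyl group.

Now I want the barrier of this one saddle point. How high is it? Does each kind of energy give its own number? Which way does each correction go, and by how much?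

I fix my terms before I place anything. Unless something else is named, an energy here is an electronic energy at ωB97M-V/def2-TZVP on geometries from B3LYP-D3(BJ)/def2-SVP in the gas phase and a barrier is counted from the separated molecules. On that footing the calculation gives a barrier of 4.2 kcal/mol above the separated molecules, in electronic energy at ωB97M-V/def2-TZVP//B3LYP-D3(BJ)/def2-SVP in the gas phase. That is my starting point.

I take the kinds of energy one at a time. Zero-point energy comes next, and I write down a barrier of 4.4 kcal/mol above the separated molecules, in electronic energy with zero-point energy at ωB97M-V/def2-TZVP//B3LYP-D3(BJ)/def2-SVP in the gas phase. At B3LYP-D3(BJ)/def2-SVP in the gas phase, electronic energy with zero-point energy in place of electronic energy moves the barrier, counted from the separated molecules, by 0.2 kcal/mol: the two values count as about the same.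

Enthalpy is my next stop. The enthalpy of activation is the enthalpy difference between the saddle point and the separated molecules: electronic energy plus zero-point and thermal energy plus the pressure-volume term. For this step I note a barrier of 4.3 kcal/mol above the separated molecules, in enthalpy at ωB97M-V/def2-TZVP//B3LYP-D3(BJ)/def2-SVP in the gas phase. At B3LYP-D3(BJ)/def2-SVP in the gas phase, enthalpy in place of electronic energy moves the barrier, counted from the separated molecules, by 0.1 kcal/mol: the two values count as about the same.

Free energy comes now, and I take the harmonic form first. The calculation puts it at a barrier of 16.5 kcal/mol above the separated molecules, in free energy (harmonic, 1 atm) at ωB97M-V/def2-TZVP//B3LYP-D3(BJ)/def2-SVP in the gas phase. At B3LYP-D3(BJ)/def2-SVP in the gas phase, free energy (harmonic, 1 atm) in place of electronic energy raises the barrier, counted from the separated molecules, by 12.3 kcal/mol.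

Then I turn to the low modes. Their treatment brings me to a barrier of 17.8 kcal/mol above the separated molecules, in free energy (low modes after Grimme, 1 atm) at ωB97M-V/def2-TZVP//B3LYP-D3(BJ)/def2-SVP in the gas phase.

The standard state is the last thing I change. In the harmonic form I record a barrier of 14.7 kcal/mol above the separated molecules, in free energy (harmonic, 1 M) at ωB97M-V/def2-TZVP//B3LYP-D3(BJ)/def2-SVP in the gas phase. With the low modes after Grimme I record a barrier of 15.9 kcal/mol above the separated molecules, in free energy (low modes after Grimme, 1 M) at ωB97M-V/def2-TZVP//B3LYP-D3(BJ)/def2-SVP in the gas phase. At B3LYP-D3(BJ)/def2-SVP in the gas phase, free energy (low modes after Grimme, 1 M) in place of electronic energy raises the barrier, counted from the separated molecules, by 11.7 kcal/mol.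

That settles the climb, and I turn to where the step leads. The step has a reaction energy of -38.5 kcal/mol between the minima at the two ends of the path, in electronic energy at ωB97M-V/def2-TZVP//B3LYP-D3(BJ)/def2-SVP in the gas phase. It also has a reaction energy of -25.9 kcal/mol between the minima at the two ends of the path, in electronic energy at B3LYP-D3(BJ)/def2-SVP in the gas phase.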